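Notes to self on this step: `CC(C)[C:4]#[N+:8][O-:5].C[C:6](C=O)=[CH2:2]>>CC(C)[C:4]1=[N:8][O:5][C@:6](C)(C=O)[CH2:2]1`.

Bonds to make: C4-C2 and O5-C6. Bonds to break: none, as drawn; every atom pair linked on the left stays linked on the right. The step drawn here, read from left to right, is a 1,3-dipolar cycloaddition of a nitrile oxide to an alkene.

Left partner, `CC(C)[C:4]#[N+:8][O-:5]`: the nitrile oxide is a chain of three atoms, C4, N8, O5. C4 is triple-bonded to N8. N8 carries the formal plus charge. O5 carries the formal minus charge and is bonded to N8 alone. C4 has one substituent, an isopropyl group, attached through its central carbon.

Right partner, `[CH2:2]=[C:6](C)C=O`: the alkene has C2 as a methylene end, with two hydrogens and no other group, double-bonded to C6. C6 has no hydrogen. It carries a methyl group and a formyl group, and the formyl carbon is attached directly to C6.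

The pairing as drawn: the carbon end of the nitrile oxide, C4, meets the methylene end, C2. The oxygen end, O5, meets C6, the alkene carbon with the two groups on it.

Now the product, `CC(C)[C:4]1=[N:8][O:5][C@:6](C)(C=O)[CH2:2]1`. C4-C2 forms and O5-C6 forms. C4-N8 drops to a double bond, and C2-C6 drops to a single bond. N8-O5 is drawn as a single bond on both sides of the arrow. The formal charges on N8 and O5 are gone from the drawn product. The ring closes through C4, N8, O5, C6 and C2, back to C4.

The groups keep their places. The isopropyl group is still on C4, now a ring carbon double-bonded to N8. C2 is now a ring methylene between C4 and C6. C6 now has four different neighbours: O5, C2, the methyl group and the formyl group, and the product is drawn with one configuration at that centre. No bond inside the isopropyl, methyl or formyl group changes as drawn.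

In the calculation the reacting atoms form a ring of five atoms at the saddle point, and in that structure the formyl group's carbonyl is s-cis to the reacting C2-C6 double bond.

At B3LYP-D3(BJ)/def2-SVP in the gas phase: electronic energies, counted from the complex of the two partners; a bond's progress is the share made of its change in Wiberg bond order between the path's two ends. 12.4 kcal/mol up to the saddle point, -33.7 kcal/mol from end to end of the path. At the saddle point C4-C2 measures 2.16 Å (bond order 0.31) and O5-C6 measures 2.46 Å (bond order 0.15). At the saddle point the two forming bonds have come 24% of their way on the mean; its class, 1,461 steps computed alike, has a median of 26%, with eight of ten from 21% to 31%: this step lies inside that span. Cut in two at their median reaction energy, -34.6 kcal/mol, these steps part so: the more downhill half has its saddle points at a median of 24%, the other half at 29%: in this class the bonds have come less far at the saddle points of the more downhill steps; this step is of the less downhill half. Over 87 classes computed alike the classes' saddle points lie at a median of 27% in the most downhill third of the classes, by their median reaction energies (-107.9 kcal/mol to -31.5 kcal/mol), of 39% in the middle third and of 51% in the third at the uphill end (-9.5 kcal/mol to +39.7 kcal/mol); this step's class, at -34.6 kcal/mol, stands in the first third; for related steps textbooks know this direction, the more downhill the earlier the saddle point, as the Hammond postulate. In this step's class the bonds have come within 5 points of the class's median in eight of ten or more of the steps: so much to allow for on a next step of the class; less far the more downhill that next step is. For steps of this kind the more reliable ωB97M-V/def2-TZVP puts the reaction energy about 10 kcal/mol lower than B3LYP-D3(BJ)/def2-SVP does, which would make it about -44 kcal/mol for this step. At ωB97M-V/def2-TZVP the median reaction energy for this step's class would be about -45 kcal/mol in place of -34.6 kcal/mol.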